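`[CH2:5]=[O+:6][O-:3].COC(=O)CC[OH:4]`

Two bonds have to be made, C5-O4 and O3-H4, and one has to be broken, O4-H4, in the reaction `[CH2:5]=[O+:6][O-:3].COC(=O)CC[OH:4]>>COC(=O)CC[O:4][CH2:5][O:6][OH:3]`. As drawn, from left to right, this step is an addition of the O-H bond of a single water or alcohol molecule across a carbonyl oxide, computed in the gas phase.

The alcohol `COC(=O)CC[OH:4]` carries H4 on O4, and two methylene groups join O4 to the ester group. No atom of the ester group bears a label, and its bonds are drawn alike on both sides. The carbonyl oxide `[CH2:5]=[O+:6][O-:3]` is a row of C5, O6 and O3. C5 is the methylene end, O6 in the middle bears the formal positive charge, and O3 at the other end bears the formal negative charge.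

In the product `COC(=O)CC[O:4][CH2:5][O:6][OH:3]`, C5 carries both O4 and O6, O6 stays on O3, and O3 carries the former H4. C5-O6 drops to a single bond, and both formal charges are gone. H4 passes from O4 to O3 in the same step that joins O4 to C5.

To follow this along the path, energies and bond orders are needed. Unless something else is named, an energy here is an electronic energy at B3LYP-D3(BJ)/def2-SVP in the gas phase and a barrier is counted from the complex of the two partners. The bond orders are of Wiberg's kind, in the IAO basis. The path has a single stage.

Attention goes to the atoms that carry the change. For C5, O4, O3 and H4, once 24% of the stretch of the path in which the bonds change lies behind, the electronic energy at B3LYP-D3(BJ)/def2-SVP in the gas phase has come to 6.4 kcal/mol above the complex of the two partners; C5-O4 measures 2.06 Å (bond order 0.30), O3-H4 measures 1.60 Å (0.20), O4-H4 measures 1.03 Å (0.68).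

Where on the path does the transition state lie? The transition state lies at 26% of the stretch of the path in which the bonds change.

How high does that saddle point stand? In the calculation the climb comes out as a barrier of 6.4 kcal/mol at B3LYP-D3(BJ)/def2-SVP in the gas phase, in electronic energy, above the complex of the two partners. Beside it stands a barrier of 5.5 kcal/mol at ωB97M-V/def2-TZVP//B3LYP-D3(BJ)/def2-SVP in the gas phase, in electronic energy, above the complex of the two partners.

How far have the three bonds changed at that saddle point, counted in bond order? The three forming and breaking bonds have made 19% of their change in bond order at the transition state, on average: by that measure (under 40% early, over 60% late) it is early; where it lies on the way, in per cent of the stretch, is another measure.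

And how do the three bonds stand against one another there? C5-O4 is further along than O4-H4 at the transition state, and at the transition state, O3-H4 and O4-H4 are about equally far along.

The bonds O3-H4 and O4-H4 meet at H4, and C5-O4 meets O4-H4 at O4. Do the two bonds at H4 change together or one after the other? Along the path O3-H4 and O4-H4 change together. O3-H4 is half changed at 45% of the stretch of the path in which the bonds change, and O4-H4 is half changed at 47% of that stretch.

And C5-O4, the bond to the methylene end? C5-O4 is half changed at 42% of that stretch.

Once more at C5, O4, O3 and H4, once 99% of the stretch of the path in which the bonds change lies behind, the electronic energy at B3LYP-D3(BJ)/def2-SVP in the gas phase has come to 31.5 kcal/mol below the complex of the two partners; C5-O4 measures 1.41 Å (bond order 0.96), O3-H4 measures 0.98 Å (0.79), O4-H4 measures 1.80 Å (0.08).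

The path goes on beyond the point at 99% of that stretch: the energy there is still 7.4 kcal/mol above the minimum at the product end of the path. The step as a whole has a reaction energy of -38.9 kcal/mol at B3LYP-D3(BJ)/def2-SVP in the gas phase, in electronic energy, between the minima at the two ends of the path.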